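Bonds to keep straight in `C[Si](C)(C)O[C@H:3]1[CH:1]=[CH:6][O:7]1>>C[Si](C)(C)O/[CH:3]=[CH:1]/[CH:6]=[O:7]`: O7-C3 breaks, O7-C6 rises to a double bond, C1-C3 rises to a double bond, and C6-C1 drops to a single bond. The step drawn here, read from left to right, is a four-electron ring opening of a 2H-oxete.

Now the bookkeeping, for later me. The reactant is a four-membered ring holding one oxygen and three carbons. Walking round it: C3 is joined to C1, C1 to C6 by the ring's double bond, C6 to O7, and O7 back to C3. The product is an open chain with the atoms in the sequence C3, C1, C6, O7, so O7 stays on C6 and the ring is gone. Nothing new gets joined in this step: O7-C3 is the one connection lost, and the other three bonds keep their atoms and change order. With curved arrows, one arrow moves the pair of O7-C3 into C1-C3, and another moves the second pair of C6-C1 into O7-C6. That is two pairs, four electrons, and it closes the count.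

Next, what sits on the reacting atoms. C3 is the substituted one: it carries a hydrogen and a trimethylsilyloxy group, attached through its oxygen, so C3 bears two oxygens in the reactant, the silyloxy oxygen and ring atom O7. C3 is also the stereocentre as drawn, with its configuration specified. C1 and C6 each carry one hydrogen and nothing else. O7 has no substituent, just its two ring bonds.

In the product, C3 keeps the hydrogen and the silyloxy group and now has a double bond to C1. C6 has become an aldehyde carbon with O7 as its carbonyl oxygen. The stereocentre is gone, and the drawn product has the silyloxy oxygen and C6 trans across C1-C3. The silicon with its three methyl groups is the same in both structures and has no bond on the list of changes.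

Energies are electronic, at B3LYP-D3(BJ)/def2-SVP in the gas phase, counted from the minimum at the reactant end of the path; how far a bond has come means the share made of its change in Wiberg bond order between the path's two ends. The step has a barrier of 9.8 kcal/mol and a reaction energy of -29.8 kcal/mol. The saddle point has O7-C3 at 2.00 Å (bond order 0.43). 53%: so far the breaking bond has come at the saddle point; over 209 steps of the class, computed alike, the median is 48%, and the middle eight tenths run from 45% to 57%: this step lies inside that span. Halved at the median of their reaction energies, -27.6 kcal/mol, these steps show a median of 48% at the saddle points of the more downhill half and of 50% in the other half: 2 points apart, the more downhill half the less far along, but step by step the tie is weak (a correlation of +0.23 between reaction energy and progress; under +0.50): in this class the two halves do not part clearly; this step is of the more downhill half. Three classes, computed alike and ordered by their median reaction energies, each with that median and, behind it, the median of how far the bonds have come at its saddle points: 274 steps of the kind a retro-Diels-Alder loss of dinitrogen from a 3,6-dihydropyridazine to a diene: -31.5 kcal/mol, 38%; this step's own class, 209 steps: -27.6 kcal/mol, 48%; 409 steps of the kind a retro-hetero-Diels-Alder loss of carbon dioxide from a 3,6-dihydro-2-pyranone to a diene: -0.4 kcal/mol, 53%. Within 9 points of the median of this step's class: there lie eight of ten or more of its steps, and so much a next step of the class has to allow for.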